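In `C[C@@:8]1([CH:4]=O)[CH:6]=[CH:9][CH:7]=[C:3]1c1ncco1>>C[C:8]1=[C:3](c2ncco2)[CH:7]=[CH:9][C@H:6]1[CH:4]=O`, C4-C6 has to form and C4-C8 has to break. As drawn, from left to right, this step is a [1,5]-sigmatropic shift of an acyl group around a cyclopentadiene ring. Reading the drawing, C8 starts as a ring carbon that carries the methyl group and the formyl group, and C4 is the formyl carbon. The five-membered ring runs C8, C6, C9, C7, C3, and the oxazole ring hangs on C3. In the product C6 holds the formyl group and one hydrogen, while C8 keeps the methyl group. The drawn ring bonds change as well. C8-C3 rises to a double bond. C9-C7 rises to a double bond. C6-C9 drops to a single bond. C7-C3 drops to a single bond.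

As someone who makes rings like this, I have plain questions. How high is the saddle point that carries C4 from C8 to C6? Where does the product lie against the reactant? And how far does each number differ from level to level?

The saddle point and the minima on both sides were optimised at B3LYP-D3(BJ)/def2-SVP, and every other level here is a single point on those structures. For what comes next, the level is B3LYP-D3(BJ)/def2-SVP in the gas phase, the energies are given in electronic energy and a barrier is counted from the reactant at its lowest located minimum, unless something else is named. The move of C4 from C8 to C6 costs a barrier that comes to 14.4 kcal/mol above the reactant at its lowest located minimum, in electronic energy at B3LYP-D3(BJ)/def2-SVP in the gas phase. The step as a whole comes with a reaction energy that comes to 0.2 kcal/mol between the reactant and the product, each at its lowest located minimum, in electronic energy at B3LYP-D3(BJ)/def2-SVP in the gas phase.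

Now the other levels, one method after another. Remove the dispersion term and there is a barrier that comes to 13.5 kcal/mol above the reactant at its lowest located minimum, in electronic energy at B3LYP/def2-SVP//B3LYP-D3(BJ)/def2-SVP in the gas phase. The step as a whole then carries a reaction energy that comes to -0.8 kcal/mol between the reactant and the product, each at its lowest located minimum, in electronic energy at B3LYP/def2-SVP//B3LYP-D3(BJ)/def2-SVP in the gas phase. At B3LYP-D3(BJ)/def2-SVP, in electronic energy, the D3(BJ) dispersion term moves the barrier, counted from the reactant at its lowest located minimum, by 0.9 kcal/mol: the two values count as about the same.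

Keep the basis set and change the method, and on those geometries there is a barrier that comes to 12.0 kcal/mol above the reactant at its lowest located minimum, in electronic energy at PBE0-D3(BJ)/def2-SVP//B3LYP-D3(BJ)/def2-SVP in the gas phase. For the whole step the counterpart is a reaction energy that comes to 0.0 kcal/mol between the reactant and the product, each at its lowest located minimum, in electronic energy at PBE0-D3(BJ)/def2-SVP//B3LYP-D3(BJ)/def2-SVP in the gas phase. With B3LYP-D3(BJ)/def2-SVP as the reference, PBE0-D3(BJ)/def2-SVP//B3LYP-D3(BJ)/def2-SVP gives a barrier, counted from the reactant at its lowest located minimum, that is 2.4 kcal/mol lower, in electronic energy in the gas phase.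

Next comes a barrier that comes to 13.6 kcal/mol above the reactant at its lowest located minimum, in electronic energy at M06-2X/6-31G(d)//B3LYP-D3(BJ)/def2-SVP in the gas phase. Over the whole step there is a reaction energy that comes to 0.2 kcal/mol between the reactant and the product, each at its lowest located minimum, in electronic energy at M06-2X/6-31G(d)//B3LYP-D3(BJ)/def2-SVP in the gas phase. With B3LYP-D3(BJ)/def2-SVP as the reference, M06-2X/6-31G(d)//B3LYP-D3(BJ)/def2-SVP moves the barrier, counted from the reactant at its lowest located minimum, by no more than 0.8 kcal/mol, in electronic energy in the gas phase: the two values count as about the same.

The last method appears with two basis sets, so I take one and then the other. The opening entry is a barrier that comes to 15.1 kcal/mol above the reactant at its lowest located minimum, in electronic energy at ωB97X-D/6-311+G(d,p)//B3LYP-D3(BJ)/def2-SVP in the gas phase. Beside it stands a reaction energy that comes to -0.4 kcal/mol between the reactant and the product, each at its lowest located minimum, in electronic energy at ωB97X-D/6-311+G(d,p)//B3LYP-D3(BJ)/def2-SVP in the gas phase. With B3LYP-D3(BJ)/def2-SVP as the reference, ωB97X-D/6-311+G(d,p)//B3LYP-D3(BJ)/def2-SVP moves the barrier, counted from the reactant at its lowest located minimum, by no more than 0.7 kcal/mol, in electronic energy in the gas phase: the two values count as about the same.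

The other basis set brings a barrier that comes to 14.6 kcal/mol above the reactant at its lowest located minimum, in electronic energy at ωB97X-D/def2-TZVP//B3LYP-D3(BJ)/def2-SVP in the gas phase. With it goes a reaction energy that comes to -0.7 kcal/mol between the reactant and the product, each at its lowest located minimum, in electronic energy at ωB97X-D/def2-TZVP//B3LYP-D3(BJ)/def2-SVP in the gas phase. With B3LYP-D3(BJ)/def2-SVP as the reference, ωB97X-D/def2-TZVP//B3LYP-D3(BJ)/def2-SVP moves the barrier, counted from the reactant at its lowest located minimum, by no more than 0.2 kcal/mol, in electronic energy in the gas phase: the two values count as about the same.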